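Which bonds change between which atoms in the step `[CH:2]#[N+:9][O-:5].COc1ccc(C[C:8]#[CH:3])cc1>>COc1ccc(C[c:8]2[cH:2][n:9][o:5][cH:3]2)cc1`, and where does its barrier stand between two kinds of calculation?

In `[CH:2]#[N+:9][O-:5]`, C2 carries one hydrogen and is joined to N9, which bears a formal positive charge; O5, on the other side of N9, bears a formal negative charge. In `COc1ccc(C[C:8]#[CH:3])cc1`, the terminal carbon C3 carries one hydrogen, and C8 carries a methylene group that links the alkyne to a benzene ring, with a methoxy group para to that methylene. As drawn, from left to right, this step is a 1,3-dipolar cycloaddition of a nitrile oxide to an alkyne.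

The nitrile oxide is a chain of three heavy atoms, with a triple bond C2-N9 and a single bond N9-O5, and its two ends are C2 and O5. The alkyne has the triple bond C8-C3, and its two ends differ: C3 bears hydrogen and C8 bears the methylene group. Two bonds form, and each joins an end of the nitrile oxide to an end of the alkyne. C2-C8 forms between the nitrile oxide carbon and the alkyne carbon that bears the methylene group. O5-C3 forms between the oxygen and the alkyne carbon that bears hydrogen. In the same step, with the product drawn with localised double bonds, C2-N9 drops to a double bond and C8-C3 drops to a double bond. At the saddle point the reacting atoms C2, N9, O5, C3 and C8 form a ring of five atoms.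

The product `COc1ccc(C[c:8]2[cH:2][n:9][o:5][cH:3]2)cc1` has a new five-membered isoxazole ring: C2 and C3 each keep their hydrogen, C8 keeps the methylene group, and the formal charges are gone.

On geometries from B3LYP-D3(BJ)/def2-SVP throughout: electronic energies in the gas phase, with barriers from the separated molecules. Between B3LYP-D3(BJ)/def2-SVP and B3LYP-D3(BJ)/def2-TZVP this step's barrier moves by +2.0 kcal/mol: from 11.3 kcal/mol to 13.3 kcal/mol. For that change the class's median is +2.8 kcal/mol over 117 steps computed alike; eight of ten lie between +2.1 kcal/mol and +3.7 kcal/mol; this step lies under the lower end of that span. A next step of this class computed alike: its barrier at B3LYP-D3(BJ)/def2-SVP plus the class's median, give or take 0.9 kcal/mol, is what to expect at B3LYP-D3(BJ)/def2-TZVP: it held in eight of ten or more of these steps. For this step too the sum came within the allowance: 14.1 kcal/mol, 0.8 kcal/mol from its barrier at B3LYP-D3(BJ)/def2-TZVP; that allowance is the span's longer side: a step can lie beyond the nearer end of the span and within the allowance; without the median added the miss is 2.0 kcal/mol; this step is itself among the 117 steps counted.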